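Which bonds change, and between which atoms, in the step `[CH3:3][OH:7].C[C:5](C)=[N:4]CC#N>>[CH2:3]=[O:7].C[CH:5](C)[NH:4]CC#N`, and what barrier does it carry?

The step drawn here, read from left to right, is an uncatalysed transfer of two hydrogens from an alcohol to an imine.

Two bonds have to be made, H3-C5 and H7-N4, and two have to be broken, H3-C3 and O7-H7. The alcohol is methanol, `[CH3:3][OH:7]`. Its carbon C3 carries O7 and three hydrogens, one of which is H3. The hydroxyl hydrogen on O7 is H7. The other two hydrogens on C3 stay where they are drawn. The imine is `C[C:5](C)=[N:4]CC#N`, with a double bond between C5 and N4. C5 bears two methyl groups in addition to N4, and it has no hydrogen as drawn. N4 bears a methylene group, whose other end carries the cyano group, and it has no hydrogen as drawn either.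

On the carbon side, H3-C3 breaks and H3-C5 forms, which passes H3 from one carbon to another. On the heteroatom side, O7-H7 breaks and H7-N4 forms, which passes H7 from oxygen to nitrogen. The two hydrogens leave neighbouring atoms of the alcohol and arrive on neighbouring atoms of the imine, with C3 paired to C5 and O7 paired to N4. In the same step C3-O7 rises to a double bond and C5-N4 drops to a single bond. The cyano group and the two methyl groups on C5 take part in none of these changes. The products are formaldehyde, `[CH2:3]=[O:7]`, with its new double bond between C3 and O7, and the secondary amine `C[CH:5](C)[NH:4]CC#N`, in which C5 now bears the former H3 and N4 now bears the former H7.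

Barriers from the separated molecules, in electronic energy, in the gas phase, on geometries optimised at B3LYP-D3(BJ)/def2-SVP. +0.3 kcal/mol: by so much this step's barrier moves from M06-2X/def2-TZVP, 29.9 kcal/mol, to ωB97M-V/def2-TZVP, 30.2 kcal/mol. Over 92 steps of the class, computed alike, that change has a median of -0.2 kcal/mol; its middle eight tenths run from -0.6 kcal/mol to +0.2 kcal/mol: this step lies over the upper end of that span. Between M06-2X/def2-TZVP and ωB97M-V/def2-TZVP the class's median move is small, -0.2 kcal/mol: on a next step of this class computed alike it is the allowance that counts: 0.4 kcal/mol around the barrier at M06-2X/def2-TZVP with the median added, as in eight of ten or more of these steps. For this step the sum is 29.7 kcal/mol and the barrier at ωB97M-V/def2-TZVP 30.2 kcal/mol: 0.5 kcal/mol apart, outside the allowance; taken as it is, the barrier at M06-2X/def2-TZVP misses that at ωB97M-V/def2-TZVP by 0.3 kcal/mol; this step is one of the 92 steps counted.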